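Question: for the step `[H]/[N:2]=[CH:3]/[O:9]/[CH:4]=C\C>>C/C=[CH:4]\[NH:2][CH:3]=[O:9]`, what would somebody who sees only the structures say about the barrier, the two changing bond lengths and the position of the transition state, and what does the calculation give?

The forecaster could see the two drawn structures, the list of bonds that change, the level and the medium. No energy, no distance and no bond order from the calculation lay before it. The reactant is `[H]/[N:2]=[CH:3]/[O:9]/[CH:4]=C\C` and the product is `C/C=[CH:4]\[NH:2][CH:3]=[O:9]`. In the reactant the alkenyl carbon C4 is bonded to O9, and O9 is bonded to C3, which bears a double bond to N2. In the product C4 is bonded to N2, and C3 bears a double bond to O9. Between the two pictures C4-O9 breaks and C4-N2 forms. C3-N2 drops to a single bond, and C3-O9 rises to a double bond. The reacting atoms N2, C3, O9 and C4 make a ring of four atoms at the transition state.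

The forecaster pictured C4 bridging the two heteroatoms at once in that small ring. It reasoned that such a ring would be costly and that a shift of this kind would be electronically unfavourable, so the barrier should exceed that of a pericyclic step with a wider ring. The forecaster argued that the lone pair on N2 would help by attacking C4. It thought that the propenyl group could spread the charge developing on the migrating carbon, which should make the shift cheaper than that of a saturated alkyl group. On the position, the forecaster reasoned that the product would be the more stable side through stronger conjugation, which should pull the transition state toward the reactant side. It argued that the tight ring would nonetheless force the two partial bonds to a like extension, so the guess was a central transition state. On the lengths, the forecaster expected the breaking bond to oxygen to be the shorter of the two. It reasoned that a bond from carbon to oxygen is intrinsically shorter than one to nitrogen, and it thought the breaking bond would be less advanced than the forming one.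

Now the geometry. The saddle point of the calculation shows C4-O9 at 1.87 Å and C4-N2 at 1.94 Å at the transition state. For what follows, charges are IAO charges and bond orders are Wiberg bond orders in the IAO basis, at B3LYP-D3(BJ)/def2-SVP on the data set's geometries. At C4 the calculation gives a C4-O9 bond order of 0.47 at the transition state and a C4-N2 bond order of 0.47. On how far each has changed: C4-O9 has made 51% of its change in bond order, and C4-N2 has made 45% of its change in bond order. By this measure, the guess that the breaking bond would be less advanced than the forming one does not hold. On the pair: the two forming and breaking bonds have made 48% of their change in bond order on average. Within the imidate unit the calculation gives a C3-N2 bond order of 1.60 and a C3-O9 bond order of 1.37. The charges come out as 0.07 e on C4, -0.43 e on N2 and -0.41 e on O9.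

The next question is how high the saddle point lies. On the convention: barriers are counted from the reactant as the data set optimised it on its own; unless something else is named they are given in electronic energy, in the gas phase, at B3LYP-D3/TZVP. The RGD1 data set gives the energies, at B3LYP-D3/TZVP; ours, on the set's geometries, are the bond orders and charges, at B3LYP-D3(BJ)/def2-SVP; the set assigned the saddle point to this reaction with a trained classifier, and it reports no path followed from it at a DFT level. The data set lists this step in the opposite direction: the side told here as the reactant is the one that it lists as the product, and the barrier told here is counted from the data set's own energies of the saddle point and of that side. The calculation gives a barrier of 45.6 kcal/mol in electronic energy at B3LYP-D3/TZVP in the gas phase (above the reactant as the data set optimised it on its own). Between the two sides it gives a -22.2 kcal/mol reaction energy in electronic energy at B3LYP-D3/TZVP in the gas phase (between the molecules of the two sides, each as the data set optimised it on its own). For the way back it gives a reverse barrier of 67.8 kcal/mol in electronic energy at B3LYP-D3/TZVP in the gas phase (above the product as the data set optimised it on its own).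

The verdicts come item by item. On the barrier: the blind forecast of 45.0 kcal/mol for the barrier in electronic energy at B3LYP-D3/TZVP in the gas phase (above the reactant as the data set optimised it on its own) lies 0.6 kcal/mol under the calculated value and counts as a hit. On the breaking bond: the blind forecast of 1.90 Å for C4-O9 at the transition state is 0.03 Å longer than the calculated value and counts as a hit. On the forming bond: the forecast of 2.00 Å for C4-N2 is 0.06 Å longer than the calculated value and counts as a hit. On the position of the saddle point: the blind forecast that the transition state would be central holds: the saddle point is central.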